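`Fc1c(F)c(F)c(C[C:9]#[CH:6])c(F)c1F.Cl[B:4](Cl)[Cl:3]`

C9-B4, C6-Cl3 and B4-Cl3 are the bonds to make or break in this step, drawn here with its labels: `Fc1c(F)c(F)c(C[C:9]#[CH:6])c(F)c1F.Cl[B:4](Cl)[Cl:3]>>Fc1c(F)c(F)c(C/[C:9](=[CH:6]/[Cl:3])[B:4](Cl)Cl)c(F)c1F`. The step drawn here, read from left to right, is a haloboration of an alkyne, boron and the halogen adding to one side over four centres.

What is the first molecule on the left? It is the alkyne `[CH:6]#[C:9]Cc1c(F)c(F)c(F)c(F)c1F`. Its six-membered carbon ring carries five fluorine atoms, and the sixth ring carbon bears a methylene group. That methylene carbon is joined to C9, and C9 is triple-bonded to C6, the end of the chain, which carries one hydrogen.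

What is its partner? It is boron trichloride, `Cl[B:4](Cl)[Cl:3]`, in which B4 is bonded to three chlorine atoms. Cl3 is the one of these that reacts; the other two are not labelled.

What stands on the right? There is one molecule, `Fc1c(F)c(F)c(C/C(=C/Cl)B(Cl)Cl)c(F)c1F`, a chlorinated alkene with a dichloroboryl group on it.

Which bonds are new, and which are gone? C9-B4 forms, and C6-Cl3 forms. B4-Cl3 breaks, as Cl3 passes from B4 to C6. C9-C6, a triple bond in the alkyne, is a double bond in the product.

What sits at the reacting atoms in the product? C9 carries the methylene group and B4. C6 carries Cl3 and its hydrogen. B4 carries C9 and two chlorine atoms. Across the double bond, B4 and Cl3 are drawn cis to each other, with the methylene group trans to Cl3 and the hydrogen on C6 trans to B4.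

The energies are electronic, in the gas phase; by reaction energy is meant the difference between the separate, relaxed molecules of the two sides; both levels are run on one set of geometries, from B3LYP-D3(BJ)/def2-SVP. This step's reaction energy reads -21.8 kcal/mol at B3LYP-D3(BJ)/def2-SVP and -17.9 kcal/mol at B3LYP-D3(BJ)/def2-TZVP: the reaction energy shifts by +3.9 kcal/mol. Over 87 counted steps of this class, shifts run from +2.4 kcal/mol to +4.2 kcal/mol in eight cases of ten, with a median of +3.3 kcal/mol; this step, one of those counted, lies inside that span. As to a further step of the class, its reaction energy at B3LYP-D3(BJ)/def2-SVP plus 3.3 kcal/mol stands for the one at B3LYP-D3(BJ)/def2-TZVP; 0.9 kcal/mol is the margin (how far that span reaches from its median); that margin is on the change of level alone. On this step: -21.8 kcal/mol plus 3.3 kcal/mol gives -18.5 kcal/mol; the value computed at B3LYP-D3(BJ)/def2-TZVP is -17.9 kcal/mol; the difference, 0.6 kcal/mol, is inside the margin; the rule aside, 3.9 kcal/mol separates the value at B3LYP-D3(BJ)/def2-SVP from the value at B3LYP-D3(BJ)/def2-TZVP.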